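I start with the ring as drawn: `O=[S@@:8]1[CH2:1][C:3](c2cccc(F)c2)=[CH:9][CH2:5][O:2]1`. I count six ring atoms: S8, C1, C3, C9, C5, O2. S8 carries one oxygen outside the ring, and its two ring neighbours are C1 and O2. C1 is a methylene group lying between S8 and C3. C3 bears the fluorophenyl group. C3 is double-bonded to C9, and C9 carries one hydrogen. C5 is a second methylene group, lying between C9 and O2. The fluorine stands on the aryl ring, outside the six-membered ring. Across the ring from O2-S8 lies the C3-C9 double bond.

Now the full reaction as drawn: `O=[S@@:8]1[CH2:1][C:3](c2cccc(F)c2)=[CH:9][CH2:5][O:2]1>>O=[S:8]=[O:2].Fc1cccc([C:3](=[CH2:1])[CH:9]=[CH2:5])c1`. I read off two breaking bonds. C1-S8 breaks. C5-O2 breaks. S8 and O2 leave with the unlabelled oxygen as `O=[S:8]=[O:2]`. The four carbons stay joined as a chain in `[CH2:5]=[CH:9][C:3](=[CH2:1])c1cccc(F)c1`. C1-C3 rises to a double bond. C9-C5 rises to a double bond. C3-C9 drops to a single bond. O2-S8 rises to a double bond. C1 and C5 end as the two terminal methylene groups, and the aryl group stays on C3.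

So where is the fork? I find it in the name alone. The same two bonds break on both paths. One path is exo, the other endo. At each transition state the reacting atoms form a ring of six atoms.

What should separate the two? The forecaster reasoned that the paths would differ only in the orientation of the oxygen on S8. It pictured that oxygen over the forming diene on the endo path. It pictured the sulfur lone pair in that place on the exo path. The forecaster argued that the endo oxygen would gain a stabilizing contact with the diene terminus. It also expected a favourable electrostatic arrangement of the polar sulfur-oxygen bond against the pi system. The exo arrangement was thought to give less stabilization and more repulsion with the breaking bonds. The forecaster reasoned that the aryl group would be too remote to alter this ordering. It reasoned that the comparison would come down to the two transition states. The forecaster expected that the endo path would have the lower barrier. It guessed a figure for the gap as well.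

Energies come in now, and unless something else is named, an energy here is an electronic energy at ωB97M-V/def2-TZVP on geometries from B3LYP-D3(BJ)/def2-SVP in the gas phase, and a barrier is counted from the reactant at its lowest located minimum. On the order of the two barriers, the blind forecast that the endo path would have the lower barrier holds: the barrier in electronic energy above the reactant at its lowest located minimum at ωB97M-V/def2-TZVP//B3LYP-D3(BJ)/def2-SVP in the gas phase on the exo path, 25.5 kcal/mol, is higher than that on the endo path, 23.3 kcal/mol. The blind forecast of 1.5 kcal/mol for the gap by which the endo path would lie below the other, both barriers taken in electronic energy above the reactant at its lowest located minimum at ωB97M-V/def2-TZVP//B3LYP-D3(BJ)/def2-SVP in the gas phase, came out 0.7 kcal/mol too small, which counts as a hit.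

I turn to the transition states themselves. For what comes next, by bond order is meant the Wiberg bond order in the IAO basis, by charge the IAO charge, at B3LYP-D3(BJ)/def2-SVP. Where on the path does each saddle point stand? The transition state is central in both paths.

Next I set the two saddle points side by side, atom by atom and bond by bond. The two paths are about the same in the mean share of their change in bond order that the two breaking bonds have made, the charge on C1, the charge on C5, the charge on O2, the charge on S8 and the synchronicity, all at the transition state.

Now I go to the far end of each path. Both end at the same two molecules, `O=S=O` and `C=CC(=C)c1cccc(F)c1`. The reaction energy in electronic energy between the separate, relaxed molecules of the two sides at ωB97M-V/def2-TZVP//B3LYP-D3(BJ)/def2-SVP in the gas phase on the endo path, 9.9 kcal/mol, and that on the exo path, 9.9 kcal/mol, are about the same.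

I can commit to the comparison of the barriers now. The barrier in electronic energy above the reactant at its lowest located minimum at ωB97M-V/def2-TZVP//B3LYP-D3(BJ)/def2-SVP in the gas phase of the exo path lies 2.2 kcal/mol above that of the endo path. On these barriers, the endo path is favoured over the exo path, of the paths computed. A second pair of barriers stands beside these: the barrier in electronic energy above the reactant at its lowest located minimum at B3LYP-D3(BJ)/def2-SVP in the gas phase on the exo path, 21.1 kcal/mol, is higher than that on the endo path, 19.1 kcal/mol.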